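`COc1ccc([C:2]2=[CH:1][CH2:5][C:4](=O)[O:9][CH2:6]2)cc1`

C5-C4 and C6-O9 are the bonds at stake in `COc1ccc([C:2]2=[CH:1][CH2:5][C:4](=O)[O:9][CH2:6]2)cc1>>COc1ccc([C:2]([CH:1]=[CH2:5])=[CH2:6])cc1.O=[C:4]=[O:9]`. The step drawn here, read from left to right, is a retro-hetero-Diels-Alder loss of carbon dioxide from a 3,6-dihydro-2-pyranone to a diene.

The reactant is a six-membered ring of five carbons and one oxygen, read round as C2, C1, C5, C4, O9, C6. C1 and C2 share the ring's carbon-carbon double bond. C2 carries a phenyl ring with a methoxy group para to the point of attachment, and C1 carries one hydrogen. C5 and C6 are both methylene carbons: C5 stands between C1 and the carbonyl carbon C4, and C6 stands between C2 and the ring oxygen O9. C4 and O9 belong to the ester group, whose carbonyl oxygen lies outside the ring.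

C5-C4 breaks, which takes C4 off the methylene carbon C5. C6-O9 breaks, which takes O9 off the methylene carbon C6. O9-C4 rises to a double bond, and C4 with its two oxygens leaves as carbon dioxide. The four carbons C5, C1, C2 and C6 make up the chain of the diene. C5-C1 rises to a double bond, C2-C6 rises to a double bond, and C1-C2 drops to a single bond. In the diene, C5 and C6 are the methylene ends, and the aryl group stands on the inner carbon C2, next to the inner carbon C1, which keeps its hydrogen. Neither product holds a bond between atoms that were not already joined in the reactant.

One level serves throughout, B3LYP-D3(BJ)/def2-SVP, and the energies are electronic; a solvent model enters by single points alone, on the geometries optimised in the gas phase; the zero of every barrier is the reactant at its lowest located minimum. From the gas phase to a conductor-like polarizable continuum model of acetonitrile this step's barrier goes from 41.5 kcal/mol to 39.9 kcal/mol, a shift of -1.6 kcal/mol with the change of medium. Across the 493 steps counted in this class, this change of medium moves the barrier by -2.4 kcal/mol in the median; -4.2 kcal/mol to -0.8 kcal/mol covers eight of ten steps; this step is one of the counted; it lies within that span. Should a further step of the class come up, to get the barrier in the conductor-like model of acetonitrile, take 2.4 kcal/mol off the one in the gas phase, the margin being 1.8 kcal/mol, the span's greatest distance from the median; such a margin leaves the continuum model's own error aside; more than half of the median shift is margin here (1.8 kcal/mol of 2.4 kcal/mol): the direction carries to a further step, the size much less so. Worked through for this step, 41.5 kcal/mol less 2.4 kcal/mol equals 39.1 kcal/mol; the barrier computed in the conductor-like model of acetonitrile is 39.9 kcal/mol, so that 0.8 kcal/mol lies between the two, inside the margin; without the 2.4 kcal/mol of the rule the gap is 1.6 kcal/mol.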